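A: Where does the transition state of this step lie between the two partners and the product, and how high is it?

B: Let us begin with the drawing: `O=C(C(F)(F)F)[C:2]#[N+:7][S-:9].C1CC[C:1](=[O:8])C1>>O=C(C(F)(F)F)[C:2]1=[N:7][S:9][C:1]2(CCCC2)[O:8]1`. The step drawn here, read from left to right, is a 1,3-dipolar cycloaddition of a nitrile sulfide to a carbonyl group. Partner A is `O=C([C:2]#[N+:7][S-:9])C(F)(F)F`, which bears C2, N7 and S9, and partner B is `[O:8]=[C:1]1CCCC1`, which bears C1 and O8.

Read the atoms in partner A. C2 carries a carbonyl group with a trifluoromethyl group on it, N7 bears the formal positive charge, and S9 bears the formal negative one. In partner B, C1 is the ring carbon double-bonded to O8. Two bonds form, C2-O8 and S9-C1, and they close a new ring through C2, N7, S9, C1 and O8. O8-C1 drops to a single bond. C2-N7 is drawn triple on the left and double on the right. C1 ends up bonded to S9, O8 and two ring carbons, so it is shared by both rings.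

That leaves several open questions. How long are the new contacts at the saddle point? How far has each bond come? Which partner gives electrons, and what does the bending cost?

Take the geometry to begin with. The optimised saddle point has 1.81 Å for C2-O8 and 2.90 Å for S9-C1 at the transition state. The product end of the path brings a C2-O8 distance of 1.36 Å at the product end of the path and an S9-C1 distance of 1.90 Å.

To judge progress we need one convention: bond orders are Wiberg bond orders in the IAO basis and charges are IAO charges, at B3LYP-D3(BJ)/def2-SVP. Which of the two new bonds has come further? The bond order of C2-O8 at the transition state, 0.42, is larger than that of S9-C1, 0.20. In terms of progress, C2-O8 stands at 39% of its change in bond order at the transition state, and S9-C1 stands at 22% of its change in bond order. In the calculation, at the transition state, S9-C1 is less advanced than C2-O8. The two forming bonds have made 31% of their change in bond order on average at the transition state, and the transition state is early. Does the path pause anywhere on its way to the ring? Here the path runs in one stage.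

Now for the electrons: partner B has given up 0.14 e of charge at the transition state, and partner A has taken up 0.14 e of charge at the transition state.

Energies come next, and energies are given in electronic energy at ωB97M-V/def2-TZVP//B3LYP-D3(BJ)/def2-SVP in the gas phase, unless something else is named, and a barrier is counted from the complex of the two partners. The calculation gives this step a 16.1 kcal/mol barrier in electronic energy above the complex of the two partners at ωB97M-V/def2-TZVP//B3LYP-D3(BJ)/def2-SVP in the gas phase.

What does bending each partner take? The electronic distortion energy of partner B at B3LYP-D3(BJ)/def2-SVP in the gas phase, 3.9 kcal/mol, is smaller than that of partner A, 20.3 kcal/mol. Against those costs stands the attraction between the bent partners: the 20.3 kcal/mol of electronic energy to distort partner A, the 3.9 kcal/mol of electronic energy to distort partner B and the electronic interaction energy of -20.1 kcal/mol between them add up to the barrier of 4.1 kcal/mol in electronic energy above the separated molecules at B3LYP-D3(BJ)/def2-SVP in the gas phase.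

Where does the step end? It closes with a -29.5 kcal/mol reaction energy in electronic energy between the minima at the two ends of the path at ωB97M-V/def2-TZVP//B3LYP-D3(BJ)/def2-SVP in the gas phase.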